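I start with what is drawn. The alkene partner is `C/[CH:1]=[C:4](/C)N` in both reactions. C1 bears a methyl group and a hydrogen. C4 bears a methyl group and the amino group. The carbonyl partner is `O[CH:5]=[O:2]` in the hydrogen member and `O[C:5](O)=[O:2]` in the hydroxy member. C5 is double-bonded to O2 and carries one hydroxy group in both. The one change is the other group on C5: a hydrogen or a further hydroxy group. It sits directly on a reacting atom.

I write down what has to happen. C4-C5 forms and C1-O2 forms. That closes an oxetane, `CC1OC(O)C1(C)N` or `C[C@H]1OC(O)(O)[C@@]1(C)N`. The reacting atoms make a ring of four atoms at the transition state.

What would one say from the structures alone? The forecaster reasoned that a further hydroxy group on C5 would feed lone-pair density into the carbonyl pi system. It reasoned that the carbonyl carbon would then accept the bond from C4 less willingly. The forecaster also expected a tight approach where C5 would carry two hydroxy groups next to the methyl and amino groups on C4. The forecaster concluded that both effects would act in one direction, and it expected the hydrogen member to react clearly more easily.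

I fix the convention for the energies: what follows is electronic energy at ωB97M-V/def2-TZVP on geometries from B3LYP-D3(BJ)/def2-SVP in the gas phase wherever nothing else is named, with each barrier counted from the complex of the two partners. On which member: the blind forecast that the hydrogen member would have the lower barrier holds: the barrier in electronic energy above the complex of the two partners at ωB97M-V/def2-TZVP//B3LYP-D3(BJ)/def2-SVP in the gas phase for the hydroxy member, 64.8 kcal/mol, is higher than that for the hydrogen member, 63.0 kcal/mol. For the pair I note that the barrier in electronic energy above the complex of the two partners at ωB97M-V/def2-TZVP//B3LYP-D3(BJ)/def2-SVP in the gas phase of the hydroxy member lies 1.8 kcal/mol above that of the hydrogen member. The blind forecast of 6.0 kcal/mol for the gap by which the hydrogen member would lie below the other, both barriers taken in electronic energy above the complex of the two partners at ωB97M-V/def2-TZVP//B3LYP-D3(BJ)/def2-SVP in the gas phase, came out 4.2 kcal/mol too large.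

Now the transition states. I fix the terms: the bond orders are of Wiberg's kind, in the IAO basis, at B3LYP-D3(BJ)/def2-SVP. The changed group stands on C5. I ask about C4-C5 and then about C1-O2. In the calculation, at the transition state of the hydrogen member, C1-O2 is less advanced than C4-C5. Turning to the other one, at the transition state of the hydroxy member, C4-C5 is further along than C1-O2. Set side by side, the two members are about the same in the mean share of their change in bond order that the two forming bonds have made, the share of its change in bond order that C4-C5 has made, the share of its change in bond order that C1-O2 has made and the synchronicity, all at the transition state. As for the place along the path, the transition state is central in both members.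

Where does the step end? The optimised end points say that the reaction energy in electronic energy between the minima at the two ends of the path at ωB97M-V/def2-TZVP//B3LYP-D3(BJ)/def2-SVP in the gas phase for the hydrogen member, 11.9 kcal/mol, and that for the hydroxy member, 12.7 kcal/mol, are about the same.

One check remains, the barriers on the geometry's own footing. The hydrogen member has a barrier of 65.3 kcal/mol in electronic energy above the complex of the two partners at B3LYP-D3(BJ)/def2-SVP in the gas phase for the hydrogen member. The hydroxy member has a barrier of 67.2 kcal/mol in electronic energy above the complex of the two partners at B3LYP-D3(BJ)/def2-SVP in the gas phase for the hydroxy member.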